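At the reactant end of the path stand two molecules. The step, with labels on the reacting atoms, runs `CC(C)/[CH:6]=[S+:4]/[O-:5].c1cc([CH:2]=[CH2:1])co1>>CC(C)[C@H:6]1[S:4][O:5][C@@H:2](c2ccoc2)[CH2:1]1`. In the left-hand molecule C6 carries an isopropyl group and one hydrogen and is double-bonded to S4. S4 bears a formal positive charge and is singly bonded to O5, which bears a formal negative charge. In the right-hand molecule C2 and C1 share a double bond. C1 is a methylene end, and C2 carries one hydrogen and a furan ring, attached through a ring carbon that is not bonded to the ring oxygen. The step drawn here, read from left to right, is a 1,3-dipolar cycloaddition of a sulfine (a thiocarbonyl oxide) to an alkene.

Read across the arrow, the structures say which bonds are involved. Two bonds form: C6-C1 joins the carbon of the sulfine to the methylene end, and O5-C2 joins the oxygen of the sulfine to the carbon that carries the furan ring. C6-S4 drops to a single bond, and C1-C2 drops to a single bond. On the right of the arrow C6, S4, O5, C2 and C1 make up a five-membered ring, and the formal charges on S4 and O5 are gone. The isopropyl group stays on C6 and the furan ring stays on C2, drawn alike on both sides. The transition state of this step is endo, with the reacting atoms in a ring of five atoms.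

What stays open is where the transition state lies, how high it stands and in which order the two new bonds arrive. As a convention, unless something else is named, an energy here is an electronic energy at B3LYP-D3(BJ)/def2-SVP in the gas phase, and a barrier is counted from the complex of the two partners. For the bonds, the charges are IAO charges and the bond orders are of Wiberg's kind, in the IAO basis.

Where on the way does the transition state lie? The transition state comes at 34% of the stretch of the path in which the bonds change.

How high does it stand? In the calculation the climb comes out as a barrier of 11.0 kcal/mol in electronic energy above the complex of the two partners at B3LYP-D3(BJ)/def2-SVP in the gas phase. Beside it the calculation sets a barrier of 18.7 kcal/mol in electronic energy above the complex of the two partners at ωB97M-V/def2-TZVP//B3LYP-D3(BJ)/def2-SVP in the gas phase.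

How far have the bond changes come at that saddle point? Judged by how far the bond changes have come at the transition state, 30% on average (under 40% early, over 60% late), the transition state is early; the per cent of the stretch says where it lies on the way, which is another measure.

Which of the two new bonds has come further there? C6-C1 is further along than O5-C2 at the transition state.

Do C6-C1 and O5-C2 change together or one after the other? Along the path C6-C1 changes before O5-C2. C6-C1 reaches half of its change at 36% of the stretch of the path in which the bonds change, and O5-C2 reaches half of its change at 76% of that stretch. The path runs in two stages through a single transition state, with no minimum between them.

The atoms to look at next are C6 and C1, then O5 and C2, on the product side of the saddle point. At 49% of the stretch of the path in which the bonds change the electronic energy at B3LYP-D3(BJ)/def2-SVP in the gas phase is 5.3 kcal/mol above the complex of the two partners, with C6-C1 at 1.76 Å (bond order 0.81), O5-C2 at 2.55 Å (0.24). The contact between O5 and C2 is the one to read again. At 98% of that stretch the energy is -20.6 kcal/mol, with C6-C1 at 1.55 Å (bond order 0.99), O5-C2 at 1.62 Å (0.81). At 98% of that stretch the path is not yet at its end: the energy there lies 11.6 kcal/mol above the minimum at the product end of the path. The calculation gives a reaction energy of -32.2 kcal/mol in electronic energy between the minima at the two ends of the path at B3LYP-D3(BJ)/def2-SVP in the gas phase. A basis as small as def2-SVP describes oxidised sulfur poorly. With the geometries unchanged, a better level, ωB97M-V/def2-TZVP, gives this step a reaction energy of -27.6 kcal/mol.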